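The question is how high the barrier is for each of the two ways in which `C[C:1](=[CH2:6])/[CH:5]=[CH:9]/Cl` can add across `O=[N+]([O-])[C:8]#[C:2]C(F)(F)F`, and what sets the two transition states apart.

In the diene, chlorine sits on the terminal carbon C9, with C5 next to it. The methyl group sits on the internal carbon C1, which also carries the methylene end C6. In the alkyne, the nitro group sits on C8 and the trifluoromethyl group on C2, and these two carbons share the triple bond.

The diene ends C6 and C9 must each bond to one alkyne carbon, and there are two ways to pair them. Path 2 is drawn as `C[C:1](=[CH2:6])/[CH:5]=[CH:9]/Cl.O=[N+]([O-])[C:8]#[C:2]C(F)(F)F>>C[C:1]1=[CH:5][C@H:9](Cl)[C:8]([N+](=O)[O-])=[C:2](C(F)(F)F)[CH2:6]1`; in it C6-C2 and C9-C8 form. Path 1 is drawn as `C[C:1](=[CH2:6])/[CH:5]=[CH:9]/Cl.O=[N+]([O-])[C:8]#[C:2]C(F)(F)F>>C[C:1]1=[CH:5][C@@H:9](Cl)[C:2](C(F)(F)F)=[C:8]([N+](=O)[O-])[CH2:6]1`; in it C6-C8 and C9-C2 form. Each product is a six-membered ring. On path 2 the carbon bearing chlorine is bonded to the carbon bearing the nitro group, and on path 1 it is bonded to the carbon bearing the trifluoromethyl group. The remaining changes can be read off both drawings alike: C1-C5 rises to a double bond, C6-C1 drops to a single bond, C5-C9 drops to a single bond, and C2-C8 drops from a triple to a double bond.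

The forecaster reasoned that the chlorine on C9 and the methyl on C1 would both make C6 the nucleophilic end of the diene. The forecaster thought that the nitro group would outweigh the trifluoromethyl group as an acceptor and would make C2 the electrophilic end of the alkyne. The forecaster expected that pairing C6 with C2 and C9 with C8 would give path 2 the lower barrier. The forecaster guessed that the reversed pairing on path 1 would add a definite gap to its barrier.

Unless something else is named, an energy here is an electronic energy at ωB97M-V/def2-TZVP on geometries from B3LYP-D3(BJ)/def2-SVP in the gas phase and a barrier is counted from the separated molecules. On the order of the two barriers, the blind forecast that path 2 would have the lower barrier holds: the barrier in electronic energy above the separated molecules at ωB97M-V/def2-TZVP//B3LYP-D3(BJ)/def2-SVP in the gas phase on path 2, 8.7 kcal/mol, is lower than that on path 1, 10.4 kcal/mol. The blind forecast of 2.5 kcal/mol for the gap by which path 2 would lie below the other, both barriers taken in electronic energy above the separated molecules at ωB97M-V/def2-TZVP//B3LYP-D3(BJ)/def2-SVP in the gas phase, came out 0.8 kcal/mol too large, which counts as a hit.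

Each path passes through a transition state in which the reacting atoms form a ring of six atoms. By bond order is meant the Wiberg bond order in the IAO basis, at B3LYP-D3(BJ)/def2-SVP. Take path 2, with its new bonds C6-C2 and C9-C8. In the calculation, C6-C2 has covered 30% of the way to its product bond order at the transition state of path 2, and C9-C8 has covered 12% of the way to its product bond order. At the transition state of path 2, C9-C8 is less advanced than C6-C2. Path 1 has its own two new bonds to follow, C6-C8 and C9-C2. Here C6-C8 has covered 30% of the way to its product bond order at the transition state of path 1, and C9-C2 has covered 15% of the way to its product bond order.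

Now the comparison of the two paths in energy. Path 2 is favoured over path 1, of the paths computed, and the barrier in electronic energy above the separated molecules at ωB97M-V/def2-TZVP//B3LYP-D3(BJ)/def2-SVP in the gas phase of path 2 lies 1.7 kcal/mol below that of path 1.

What differs between the two transition states? How far each has come overall is the opening question. The mean share of their change in bond order that the two forming bonds have made at the transition state of path 1, 22%, and that at the transition state of path 2, 21%, are about the same, and the transition state is early in both paths. How evenly are the two new bonds shared out at each saddle point? The synchronicity at the transition state of path 1, 0.69, is larger than that at the transition state of path 2, 0.55.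

Next, the two products. The reaction energy in electronic energy between the separate, relaxed molecules of the two sides at ωB97M-V/def2-TZVP//B3LYP-D3(BJ)/def2-SVP in the gas phase on path 1, -84.8 kcal/mol, and that on path 2, -85.0 kcal/mol, are about the same.

And the two barriers at the level of the geometries? The barrier in electronic energy above the separated molecules at B3LYP-D3(BJ)/def2-SVP in the gas phase on path 1, 4.2 kcal/mol, is higher than that on path 2, 1.7 kcal/mol.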